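`[CH2:3]=[S+:1][O-:4].C[C:9](C)=[CH:5]c1ccncc1`

The ring of atoms in which the bonds change runs through C3, S1, O4, C5 and C9 in this reaction: `[CH2:3]=[S+:1][O-:4].C[C:9](C)=[CH:5]c1ccncc1>>C[C:9]1(C)[CH2:3][S:1][O:4][C@@H:5]1c1ccncc1`.

As drawn, from left to right, this step is a 1,3-dipolar cycloaddition of a sulfine (a thiocarbonyl oxide) to an alkene.

What are the two molecules on the left? In the sulfine, C3 carries two hydrogens and is joined to S1 by a double bond. S1 bears a formal positive charge, and O4, bonded to S1, bears a formal negative charge. The alkene has its double bond between C9 and C5.

What stands at the two ends of that double bond? C9 bears two methyl groups. C5 bears one hydrogen and a pyridine ring, joined through the ring carbon opposite the nitrogen.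

What is on the right? The product is a single neutral molecule, built on a saturated ring of five atoms in which sulfur and oxygen are neighbours.

Which bonds are new? Two bonds form: C3-C9 closes one side of the ring, and O4-C5 closes the other.

Which bonds are gone? No bond is lost outright. C3-S1 drops to a single bond, and C9-C5 drops to a single bond.

What has become of the alkene carbons? C9 is a carbon with no hydrogen on it, and C5 is a stereocentre, drawn with one configuration.

Throughout this class two molecules become one; for both reaction energies the reactant side's energy is taken off the product side's: a difference between the separate, relaxed molecules of the two sides; the level is B3LYP-D3(BJ)/def2-SVP in the gas phase, for geometries and harmonic frequencies too.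

This step has an electronic reaction energy of -43.5 kcal/mol; with zero-point energy it stands at -38.6 kcal/mol: a correction of +4.9 kcal/mol.

The correction is a change in zero-point energy, the energy that every vibration keeps even at absolute zero: two molecules end as one, so free motion has turned into further vibrations, and the product side holds more zero-point energy.

Class aside, over 22,029 computed steps in which two molecules become one, none larger than 28 non-hydrogen atoms, the median correction is +4.5 kcal/mol, four in five from +3.4 kcal/mol to +5.6 kcal/mol; where no class is known, add 4.5 kcal/mol to the electronic reaction energy and keep a margin of 1.1 kcal/mol. That count is mostly of cycloadditions, though, and a whole class of any kind can lie outside its margin.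

For the 512 steps counted in this class alone the correction has a median of +4.7 kcal/mol and spans +4.3 kcal/mol to +5.1 kcal/mol in four cases of five; this step's own correction lies inside that range.

The finer rule puts the reaction energy with zero-point energy of a further step of the class at its electronic reaction energy plus 4.7 kcal/mol, margin 0.4 kcal/mol, that range's farthest reach from its median; such a margin covers the correction alone and says nothing of how accurate either reaction energy is.

Worked on this step, the rule by the count of molecules gives -39.0 kcal/mol; computed: -38.6 kcal/mol; 0.4 kcal/mol apart, inside the count's margin of 1.1 kcal/mol.

With the class known, -43.5 kcal/mol plus 4.7 kcal/mol comes to -38.8 kcal/mol, which leaves 0.2 kcal/mol to the computed -38.6 kcal/mol, inside the class's margin of 0.4 kcal/mol; here the class's rule comes nearer. A basis as small as def2-SVP describes oxidised sulfur poorly. On the same geometries the more reliable ωB97M-V/def2-TZVP gives this step an electronic reaction energy of -35.6 kcal/mol.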